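What sits on the atoms that react, and what can be trusted from the drawing alone? The drawing gives this much: `c1cc([C:6]2=[CH:1][C@H:7]3[CH:10]=[CH:8][C@@H:4]2[CH2:5][CH2:3]3)co1>>c1cc(-[c:6]2[cH:4][cH:8][cH:10][cH:7][cH:1]2)co1.[CH2:5]=[CH2:3]`. C4 and C7 are the two bridgeheads of the bicycle, and each carries one hydrogen. C4 is bonded to C5, C6 and C8, while C7 is bonded to C3, C1 and C10. The furan ring stands on C6, right next to the bridgehead C4. C1-C6 and C8-C10 are drawn as double bonds, and C3-C5 is the saturated bridge. Which bonds have to go? C4-C5 and C7-C3 break, C3-C5 rises to a double bond and leaves as ethylene, and the remaining carbons of the bicycle end up in a benzene ring bearing the furan ring.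

The step drawn here, read from left to right, is a retro-Diels-Alder loss of an alkene from a bicyclooctadiene to an arene.

The forecaster reasoned that the product side would gain a planar benzene ring conjugated with the furan ring. The forecaster judged that this gain should outweigh the cost of the two bonds that break, and that the reaction should end downhill in electronic energy. Both bridge bonds would have to stretch in one motion. The new ring should be only partly developed at the saddle point. The forecaster thought the furan ring and the rigid frame should trim the climb somewhat.

How high is the climb, then, and high on which scale? A number needs its convention: unless the sentence names something else, read every energy as electronic energy at ωB97M-V/def2-TZVP on geometries from B3LYP-D3(BJ)/def2-SVP in the gas phase and every barrier as measured from the reactant at its lowest located minimum. The calculation finds a 36.1 kcal/mol barrier at ωB97M-V/def2-TZVP//B3LYP-D3(BJ)/def2-SVP in the gas phase, in electronic energy, above the reactant at its lowest located minimum. The blind forecast of 32.0 kcal/mol for the barrier in electronic energy above the reactant at its lowest located minimum at ωB97M-V/def2-TZVP//B3LYP-D3(BJ)/def2-SVP in the gas phase lies 4.1 kcal/mol under the calculated value.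

Is a bare electronic energy the figure to rely on? Counting the zero-point vibrations brings a 33.3 kcal/mol barrier at ωB97M-V/def2-TZVP//B3LYP-D3(BJ)/def2-SVP in the gas phase, in electronic energy with zero-point energy, above the reactant at its lowest located minimum. Enthalpy comes next, with a 33.7 kcal/mol barrier at ωB97M-V/def2-TZVP//B3LYP-D3(BJ)/def2-SVP in the gas phase, in enthalpy, above the reactant at its lowest located minimum. Activation at fixed temperature and pressure is the next question: the work a mole of reactant must take up to reach the saddle point, thermal motion included. That step of the ladder stands at a 32.9 kcal/mol barrier at ωB97M-V/def2-TZVP//B3LYP-D3(BJ)/def2-SVP in the gas phase, in free energy (harmonic, 1 atm), above the reactant at its lowest located minimum. Does the standard state matter here? The other choice gives a 32.9 kcal/mol barrier at ωB97M-V/def2-TZVP//B3LYP-D3(BJ)/def2-SVP in the gas phase, in free energy (harmonic, 1 M), above the reactant at its lowest located minimum. The low modes deserve a question of their own. Their treatment yields a 33.0 kcal/mol barrier at ωB97M-V/def2-TZVP//B3LYP-D3(BJ)/def2-SVP in the gas phase, in free energy (low modes after Grimme, 1 atm), above the reactant at its lowest located minimum. The same treatment at the other standard state gives a 33.0 kcal/mol barrier at ωB97M-V/def2-TZVP//B3LYP-D3(BJ)/def2-SVP in the gas phase, in free energy (low modes after Grimme, 1 M), above the reactant at its lowest located minimum.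

Where does the step lead? The path ends with a reaction energy of -1.2 kcal/mol at ωB97M-V/def2-TZVP//B3LYP-D3(BJ)/def2-SVP in the gas phase, in electronic energy, between the minima at the two ends of the path. A second level gives a reaction energy of -5.4 kcal/mol at B3LYP-D3(BJ)/def2-SVP in the gas phase, in electronic energy, between the minima at the two ends of the path. The separated molecules show a reaction energy of 2.2 kcal/mol at ωB97M-V/def2-TZVP//B3LYP-D3(BJ)/def2-SVP in the gas phase, in electronic energy, between the separate, relaxed molecules of the two sides. As to the far side of the step, the blind forecast of -12.0 kcal/mol for the reaction energy in electronic energy between the separate, relaxed molecules of the two sides at ωB97M-V/def2-TZVP//B3LYP-D3(BJ)/def2-SVP in the gas phase lies 14.2 kcal/mol under the calculated value.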